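How high is the barrier of the step `OC[C@@H]1[C@H]([C@@H](O)[C@H](c2cnn3c2[n:9]cnc3O)O1)O.[Cl:5][CH2:2]C(=O)NC>>[C@@H]1(O)[C@@H]([C@@H](CO)O[C@H]1c1c2[n+:9]([CH2:2]C(=O)NC)cnc(O)n2nc1)O.[Cl-:5]`, and how long are its two changing bonds at the transition state?

Seeing the structures, the forecaster thought that two neutral molecules would become a cationic ring and a chloride ion. It reasoned that N9 would attack C2 from the back side and expel chloride. The forecaster reasoned that only the attraction inside the developing ion pair and contacts between the partners would pay for that separation. It expected the step to be costly for that reason.

The forecaster argued that the amide carbonyl next to C2 would ease the attack. It expected the amide hydrogen and the sugar hydroxyl groups near N9 to reach the leaving chloride. Against this, the forecaster reasoned that the fused ring with its several nitrogens would hold the lone pair of N9 tightly and make it a weak nucleophile. It also expected the sugar on the neighbouring ring to hamper the approach. The forecaster judged that these effects would balance in one figure for the barrier. It expected C2-Cl5 to be clearly stretched at the saddle point. It reasoned that strong bonding in N9-C2 should offset the cost of separating charge.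

As drawn, the step is a halide displacement at carbon by a pyridine-type ring nitrogen.

In the drawn chloroacetamide, C2 carries Cl5 and the amide carbonyl carbon. Two bonds change: N9-C2 forms and C2-Cl5 breaks. In the drawn product, N9 bears a formal positive charge and Cl5 stands apart as chloride.

Both energies and geometries come from a neural network potential named OrbMol v2.

The zero is the complex of both partners, in gas-phase electronic energy, save where noted.

For this step the calculation finds a barrier of 38.8 kcal/mol. The barrier comes from one initial conformer.

The blind forecast of 25.0 kcal/mol for the barrier turned out 13.8 kcal/mol too low.

Now C2-Cl5, the bond that breaks. The optimised reactant has a C2-Cl5 length of 1.79 Å at the start of the path. The saddle point shows C2-Cl5 measuring 2.39 Å at the saddle point.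

The forecast of 2.32 Å for C2-Cl5 lay 0.07 Å too short.

Wiberg bond orders and charges stem from GFN2-xTB. The same structure carries C2-Cl5 with a bond order of 0.46 at the transition state.

Then N9-C2, the bond that forms. The computed saddle point has N9-C2 with a bond order of 0.37. The product side has N9-C2 measuring 1.47 Å at the product end. Back at the saddle point, the distance is N9-C2 at 1.98 Å in the transition structure; the forecast of 1.98 Å for N9-C2 proved right to the printed digit. The potential stands in for ωB97M-V with def2-TZVPD.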